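Frontier orbital energies are where I start on this step, drawn as `C[CH:8]=[N+:7]=[N-:9].CN(C)C(=O)[C:3]#[N:5]>>CN(C)C(=O)[C:3]1=[N:5][N:9]=[N:7][C@@H:8]1C`. Two molecules meet here, and they need names: partner A is `C[CH:8]=[N+:7]=[N-:9]`, which bears N7, C8 and N9, and partner B is `CN(C)C(=O)[C:3]#[N:5]`, which bears C3 and N5. On the first of them, the calculation places the HOMO of partner A at -5.7 eV at B3LYP-D3(BJ)/def2-SVP and the LUMO of partner A at -1.2 eV at B3LYP-D3(BJ)/def2-SVP. Across the pair sit the HOMO of partner B at -7.5 eV at B3LYP-D3(BJ)/def2-SVP and the LUMO of partner B at -1.5 eV at B3LYP-D3(BJ)/def2-SVP. Which filled orbital lies closer to the empty orbital of the other molecule? The gap from the HOMO of partner B to the LUMO of partner A at B3LYP-D3(BJ)/def2-SVP, 6.3 eV, is larger than the gap from the HOMO of partner A to the LUMO of partner B at B3LYP-D3(BJ)/def2-SVP, 4.2 eV.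

As drawn, from left to right, this step is a 1,3-dipolar cycloaddition of a diazo compound to a nitrile.

Now the drawing itself. C3 is the nitrile carbon and N5 the nitrile nitrogen, and the carbonyl with its dimethylamino group hangs on C3. C8 carries a methyl group and a hydrogen, and N7 stands in the middle of the diazo unit, between C8 and N9. Two bonds have to form: C8-C3 and N9-N5. That closes a ring of five atoms, with the methyl group and the amide group left outside it. C8-N7 drops to a single bond and C3-N5 drops to a double bond. In the product, C8 is the one ring carbon with four single bonds.

That leaves several open questions. Do the two new bonds grow evenly? How much charge crosses between the molecules? What does it cost to bend each one into shape? How high is the climb, and where does the step end?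

The bond orders are of Wiberg's kind, in the IAO basis and the charges are IAO charges, at B3LYP-D3(BJ)/def2-SVP. The saddle point has 2.01 Å for C8-C3 and 2.46 Å for N9-N5 at the transition state. The finished ring has C8-C3 at 1.50 Å at the product end of the path and N9-N5 at 1.47 Å. Which new bond has come further? The bond order of C8-C3 at the transition state, 0.41, is larger than that of N9-N5, 0.21. Put as progress, C8-C3 has made 41% of its change in bond order at the transition state, and N9-N5 has made 21% of its change in bond order. Along the path C8-C3 changes before N9-N5, and the path runs in one stage. This is an early transition state; the two forming bonds have made 31% of their change in bond order on average at the transition state. Among the bonds already present, the saddle point has a C8-N7 bond order of 1.21, a C3-N5 bond order of 2.48 and an N7-N9 bond order of 2.40.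

Which molecule gives electrons? Partner A has given up 0.27 e of charge at the transition state, and partner B has taken up 0.27 e of charge at the transition state.

On to the energies: unless something else is named, an energy here is an electronic energy at ωB97M-V/def2-TZVP on geometries from B3LYP-D3(BJ)/def2-SVP in the gas phase, and a barrier is counted from the separated molecules. What does the bending cost? The electronic distortion energy of partner B at B3LYP-D3(BJ)/def2-SVP in the gas phase, 14.2 kcal/mol, is smaller than that of partner A, 15.5 kcal/mol. Set against that cost stands an electronic interaction energy of -22.6 kcal/mol between the two distorted partners at the transition state at B3LYP-D3(BJ)/def2-SVP in the gas phase. The climb comes out as a barrier in electronic energy above the separated molecules at ωB97M-V/def2-TZVP//B3LYP-D3(BJ)/def2-SVP in the gas phase that comes to 10.5 kcal/mol. The step ends with a -20.9 kcal/mol reaction energy in electronic energy between the separate, relaxed molecules of the two sides at ωB97M-V/def2-TZVP//B3LYP-D3(BJ)/def2-SVP in the gas phase.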